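Here is the problem as it is set. Take the rearrangement `[H]/N=[C:6](\[N:7]=[C:5](C)C)[O:2]C>>C[O:2][C:5](C)(C)[N:7]=[C:6]=N`, in which a methoxy group changes its carbon within one molecule. How high is the barrier, and where between reactant and product does the transition state stand? The convention for the answer is this: what follows is electronic energy at B3LYP-D3/TZVP in the gas phase wherever nothing else is named, with each barrier counted from the reactant as the data set optimised it on its own. The energies are the RGD1 data set's own, at B3LYP-D3/TZVP; the set assigned the saddle point to this reaction with a trained classifier and reports no path followed from it at a DFT level; bond orders and charges are ours, at B3LYP-D3(BJ)/def2-SVP on the data set's geometries.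

Now the solution, and you begin with the drawn structures. In the reactant `[H]/N=[C:6](\[N:7]=[C:5](C)C)[O:2]C` the methoxy oxygen O2 is bonded to C6. C6 also carries the imino group with the N-H bond and is singly bonded to N7. N7 is doubly bonded to C5, which bears two methyl groups. In the product `C[O:2][C:5](C)(C)[N:7]=[C:6]=N` O2 is bonded to C5, and C6 is the middle carbon of a cumulated unit between two nitrogens.

Which bonds change? C5-O2 forms and C6-O2 breaks. C5-N7 drops to a single bond, and C6-N7 rises to a double bond. Which atoms take part? O2, C6, N7 and C5, so the reacting atoms close a ring of four atoms at the saddle point, with the oxygen bridging the two carbons.

How high should you set such a barrier from the structures alone? The forecaster reasoned that the oxygen must bond to C5 through a lone pair while still partly held by C6. It reasoned that a four-centre shift of this kind should cost well above what polar additions usually cost. The forecaster thought that the cumulated product and the two methyl groups on C5 should help only a little. For this step the calculation gives a barrier of 45.4 kcal/mol in electronic energy at B3LYP-D3/TZVP in the gas phase (above the reactant as the data set optimised it on its own). On the height, the blind forecast of 40.0 kcal/mol for the barrier in electronic energy at B3LYP-D3/TZVP in the gas phase (above the reactant as the data set optimised it on its own) came out 5.4 kcal/mol too low.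

What about the other direction? The calculation gives a reaction energy of 3.6 kcal/mol in electronic energy at B3LYP-D3/TZVP in the gas phase (between the molecules of the two sides, each as the data set optimised it on its own). For the back reaction it gives a reverse barrier of 41.8 kcal/mol in electronic energy at B3LYP-D3/TZVP in the gas phase (above the product as the data set optimised it on its own).

Next, how long are the two carbon-oxygen contacts in the four-membered ring? The forecaster argued that C6 should give up the oxygen readily, since its two nitrogens were thought to support it. It expected the bond to C6 to be clearly stretched and the new bond to C5 to be still long. At the saddle point the calculation finds lengths of 1.76 Å for C5-O2 and 1.57 Å for C6-O2 at the transition state. On the forming bond, the forecast of 2.10 Å for C5-O2 came out 0.34 Å too long. On the breaking bond, the forecast of 1.90 Å for C6-O2 came out 0.33 Å too long.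

How far has each bond come? You need a yardstick here: the charges are IAO charges and the bond orders are of Wiberg's kind, in the IAO basis, at B3LYP-D3(BJ)/def2-SVP on the data set's geometries. The ring then shows C5-O2 with a bond order of 0.53 at the transition state and C6-O2 with a bond order of 0.68. For the two together, on average the two forming and breaking bonds stand at 46% of their change in bond order. The nitrogen bridge shows C5-N7 with a bond order of 1.15 and C6-N7 with a bond order of 1.40. On the position of the saddle point, this is a central transition state.

The answer: a barrier of 45.4 kcal/mol in electronic energy at B3LYP-D3/TZVP in the gas phase (above the reactant as the data set optimised it on its own); a central transition state.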